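To the forecaster, the first thing to look at was the thione sulfur in this step: `CCC(=O)CC[C@@H:4]([CH3:1])[O:7][C:2](SC)=[S:8]>>CCC(=O)CC[CH:4]=[CH2:1].CS[C:2](=[O:7])[SH:8]`.

As drawn, from left to right, this step is a Chugaev elimination.

On the left, C4 carries the methyl carbon C1, a chain ending in an ethyl ketone, and the oxygen O7. That oxygen leads on to C2, which holds the thione sulfur S8 and a methylthio group. On the right, C4 and C1 make up the terminal alkene of the chain, and the small product has O7 as a carbonyl oxygen on C2, with the former H1 now sitting on S8. As drawn, H1-S8 forms, while H1-C1 and C4-O7 break. C1-C4 rises to a double bond, O7-C2 rises to a double bond, and C2-S8 drops to a single bond.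

The forecaster reasoned that S8 would act as an internal base and take H1 from C1 while C4-O7 stretched. It pictured the electron pairs shifting around a ring of C1, H1, S8, C2, O7 and C4 in one motion. The forecaster argued that a terminal unconjugated double bond would bring little stabilisation at the transition state. It thought the ketone too far from C4 to take part. The secondary carbon C4 should ease the loss of the oxygen compared with a primary centre. A soft and weak base such as thione sulfur should make the hydrogen transfer cost real energy, but the closed ring should avoid any charge separation. The forecaster concluded that the step would need heating. It guessed a figure for the barrier in free energy on that reasoning.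

For the geometry the forecaster expected a stretched C4-O7 and a stretched H1-C1 at the transition state, with H1 moving toward S8. It guessed a length for each of these two bonds. It reasoned that both bonds would be partway along their change, and it concluded that the transition state would stand in the middle of the path.

Now to the calculation, beginning with the height of the climb. Unless something else is named, barriers are counted from the reactant at its lowest located minimum and given in free energy (low modes after Grimme, 1 M), in the gas phase, at PBE0-D3(BJ)/def2-TZVP//B3LYP-D3(BJ)/def2-SVP. On the geometries optimised at B3LYP-D3(BJ)/def2-SVP, the saddle point's and those of the minima on both sides, the barrier in free energy (low modes after Grimme, 1 M) above the reactant at its lowest located minimum in the gas phase comes to 32.5 kcal/mol at B3LYP-D3(BJ)/def2-SVP, 38.9 kcal/mol at M06-2X/6-311+G(d,p), 40.2 kcal/mol at M06-2X/def2-TZVP, 37.0 kcal/mol at ωB97X-D/def2-TZVP and 34.3 kcal/mol at PBE0-D3(BJ)/def2-TZVP. The blind forecast of 37.0 kcal/mol for the barrier in free energy (low modes after Grimme, 1 M) above the reactant at its lowest located minimum at PBE0-D3(BJ)/def2-TZVP//B3LYP-D3(BJ)/def2-SVP in the gas phase was 2.7 kcal/mol too high. Over the whole step, the calculation arrives at a reaction energy that comes to 2.5 kcal/mol between the separate, relaxed molecules of the two sides, in free energy (low modes after Grimme, 1 M) at PBE0-D3(BJ)/def2-TZVP//B3LYP-D3(BJ)/def2-SVP in the gas phase.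

Next comes the saddle point itself, starting at the methyl carbon. The optimised structure has H1-C1 measuring 1.10 Å at the reactant end of the path and then H1-C1 measuring 1.23 Å at the transition state. The forecast of 1.38 Å for H1-C1 was 0.15 Å too long.

The oxygen end of the ring comes next, with C4-O7 measuring 1.47 Å at the reactant end of the path and then C4-O7 measuring 2.23 Å at the transition state. The forecast of 2.05 Å for C4-O7 was 0.18 Å too short.

On the sulfur side, the computed path runs through H1-S8 measuring 1.84 Å and ends with H1-S8 measuring 1.35 Å at the product end of the path.

Lengths aside, the bonding can be counted too. The bond orders are of Wiberg's kind, in the IAO basis and the charges are IAO charges, at B3LYP-D3(BJ)/def2-SVP. The saddle point has a bond order of 0.60 for H1-C1 at the transition state, a bond order of 0.21 for C4-O7 and a bond order of 0.30 for H1-S8. Around the rest of the ring stand a bond order of 1.34 for C1-C4, a bond order of 1.54 for O7-C2 and a bond order of 1.28 for C2-S8.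

What about the sequence of events? Along the path H1-C1 lags behind C4-O7, and along the path H1-C1 and H1-S8 change together.

How far has each bond come? C4-O7 stands at 76% of its change in bond order at the transition state. H1-C1 stands at 38% of its change in bond order. H1-S8 stands at 32% of its change in bond order. The three forming and breaking bonds have made 48% of their change in bond order on average. The blind forecast that the transition state would be central holds: the transition state is central.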